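`CC(=O)N(C)[C:4](=[CH2:1])[CH2:5][N+:3](C)(C)[O-:8]>>CC(=O)N(C)[C:4]([CH2:1][O:8][N:3](C)C)=[CH2:5]`

`CCC(=O)[C:4](=[CH2:1])[CH2:5][N+:3](C)(C)[O-:8]>>CCC(=O)[C:4]([CH2:1][O:8][N:3](C)C)=[CH2:5]`

The two reactions drawn here belong to one class: read from left to right, each is a [2,3]-Meisenheimer rearrangement of an allylic amine oxide.

One thing differs between the two structures: the group on C4. In the acetyl(methyl)amino member that group is attached through its nitrogen, which also carries a methyl group and an acetyl group; in the propanoyl member it is attached through its carbonyl carbon, which also carries an ethyl group. Everything else in the drawing is shared. Each reactant is an allylic amine oxide: N3 bears a formal positive charge and holds two methyl groups, C5 and O8, and O8 bears a formal negative charge. C5 is joined to C4, and C4 is joined by a double bond to the methylene end C1. In both reactions the C1-O8 bond forms and the C5-N3 bond breaks. C1-C4 drops to a single bond and C4-C5 rises to a double bond. The bond between N3 and O8 stays in place. The changed group sits on C4, which stands in neither the forming nor the breaking bond; it is next to C1 and next to C5, the atoms that do. Each product is a neutral molecule: O8 links C1 to N3, which keeps its two methyl groups, and C5 is now a methylene end. The group stays on C4.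

For either member a barrier is the height above the reactant at its lowest located minimum; at 1.0 kcal/mol or less a gap counts as too close to call; the geometries come from B3LYP-D3(BJ)/def2-SVP for both kinds of energy, the harmonic frequencies from the same level; the barriers are given at B3LYP-D3(BJ)/def2-SVP, in the gas phase, all of them; for the free energies every molecule counts as an ideal gas at 1 atm and 298.15 K.

The acetyl(methyl)amino member's barrier stands at 13.4 kcal/mol and the propanoyl member's at 10.0 kcal/mol in electronic energy: the two lie 3.4 kcal/mol apart, and the propanoyl member has the lower barrier.

The barriers in free energy are 10.4 kcal/mol for the acetyl(methyl)amino member and 9.6 kcal/mol for the propanoyl member: the two lie 0.8 kcal/mol apart, too close to call.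

The barriers move by -3.0 kcal/mol for the acetyl(methyl)amino member and by -0.4 kcal/mol for the propanoyl member between electronic energy and free energy; the gap, the propanoyl member's barrier less the acetyl(methyl)amino member's, goes from -3.4 kcal/mol to -0.8 kcal/mol: a move of 2.6 kcal/mol.

For the 196 pairs counted in this class, which 103 reactions make up, a single barrier moves by a median of 1.2 kcal/mol, the gap of a pair by a median of 0.6 kcal/mol, signs left aside; eight of ten gaps stay within 1.0 kcal/mol; 110 of the pairs have a gap that is called in electronic energy: in free energy the order is kept in 94 of these, turned round in none and too close to call in 16; the class's count takes in this pair too.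

Should a further pair of this class come up, carry the gap over from electronic energy to free energy unchanged and allow 1.0 kcal/mol, which covers eight cases of ten; a barrier by itself moves by 1.2 kcal/mol in the median, at least twice as far as a gap (0.6 kcal/mol); what is counted is what the change of the kind of energy does to a pair's gap, not the error of the harmonic treatment.

The gap of this pair moves by 2.6 kcal/mol, which lies beyond the 1.0 kcal/mol that covers eight cases of ten; the propanoyl member has the lower barrier in electronic energy; in free energy the two are too close to call.

How often such an estimate holds was counted on some computed cases of the class; for further cases it may hold less often.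

On the same geometries the more reliable ωB97M-V/def2-TZVP gives electronic barriers of 24.0 kcal/mol for the acetyl(methyl)amino member and 17.3 kcal/mol for the propanoyl member. In free energy, by the same corrections as above, they become 21.0 kcal/mol for the acetyl(methyl)amino member and 16.9 kcal/mol for the propanoyl member, so there the propanoyl member has the lower barrier.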